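`c1n(Cc2ccccc2F)nnc1CSC(N1C[CH2:5][N:4]([C:7](=[O:3])[N:1]([CH3:6])[CH2:2]C)CC1)=S`

I start at the fluorine on the benzene ring. A methylene takes me to a triazole ring. Another methylene leads to sulfur, then to the thiocarbonyl carbon on a piperazine ring. I cross that ring, past C5, to N4. N4 is bonded to C7, which holds O3. C7 also holds N1, and N1 carries an ethyl group through C2 and a methyl group, C6. The moving part is C7-N1. The step is a rotation around the bond from carbon to nitrogen in a urea. I note where the numbers come from. The neural network potential OrbMol v2 supplied both energies and geometries. First comes a forecast, made blind.

The forecaster began from the urea: with both nitrogens sharing one carbonyl, each donated weakly, and C7-N1 started with less double-bond character than an amide bond. The group on N1 pointing away from O3 collided with the ring carbons on N4, C5 among them, and the forecaster reasoned that both nitrogens twisted and pyramidalised somewhat in the minimum, which raised the starting energy and put the barrier far below that of a simple amide. At the saddle, the forecaster pictured the lone pair of N1 lying near the carbonyl plane and N1 clearly pyramidal, while N4 flattened and donated harder to C7, winning back part of the lost conjugation. Passing the alkyl group by the ring was thought to relieve some of the initial clash and lower the top further. With C2 beside O3 at the start, the smaller C6 faced the ring, the comfortable arrangement, and the end state was judged level with the start or slightly above it, adding a little to the barrier. The dithiocarbamate and the triazole-benzyl tail were dismissed as too remote to matter in the gas phase. The forecaster then settled on a figure for the barrier and a length for the stretched axis.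

Now I open the calculation. The potential imitates ωB97M-V/def2-TZVPD. I take the energies first. Energies are gas-phase electronic energy, counted from the starting form. I find a climb of 6.2 kcal/mol to the saddle point. The barrier rests on a single initial conformer. On the barrier the forecaster named 9.0 kcal/mol, which is 2.8 kcal/mol too high. Only one of the two paths over the top was computed. I compare the two ends. The end minus the start comes to -0.3 kcal/mol, and the two count as level. C2 and C6 trade places: C2 is on the side of O3 before the turn, C6 after the turn.

Now I walk the geometry. The dihedral angle O3-C7-N1-C2 goes from about 15° through 63° at the saddle to about 140°. The dihedral angle O3-C7-N1-C6 reads -66° in the transition state, against about -145° before the turn and about -5° after the turn. At the saddle point C2 and C6 straddle the carbonyl plane and lean toward O3. The total of the bond angles around N1 moves from 357° through about 340° at the saddle to 351°. C7-N1 comes to 1.43 Å at the saddle point, against 1.37 Å before the turn and 1.38 Å after the turn. The forecast of 1.44 Å for the axis at the saddle point lay 0.01 Å too long. C7-O3 keeps the value 1.22 Å from start to end. C7-N4 turns as well on the way. The twist about C7-N4 (zero when flat) is about 40° before the turn, about 5° in the transition state and about 50° after the turn.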